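The forecaster's first thought concerned this step: `c1(cccc2c(ccnc12)NCCNc1c2cccc(C)c2[n:6]cc1)C.Fc1ccc(cc1)[CH2:3][Br:7]>>c1(C)c2c(c(cc[n+:6]2[CH2:3]c2ccc(F)cc2)NCCNc2c3c(c(ccc3)C)ncc2)ccc1.[Br-:7]`. The forecaster reasoned that N6 would attack C3 from the back in one step and that bromide would leave. The step is a halide displacement at carbon by a pyridine-type ring nitrogen. In the reactants N6 is a neutral ring nitrogen and C3 carries Br7. In the products N6 is a cationic ring nitrogen bonded to C3, and Br7 stands alone as bromide. N6-C3 forms and C3-Br7 breaks.

The forecaster reasoned that two neutral molecules would develop a separated ion pair here. It expected C3-Br7 to be strongly stretched at the saddle point for that reason. The forecaster guessed that N6-C3 would be somewhat long because of the benzylic looseness and the ring methyl group beside N6. For the energy, the forecaster reasoned from a simple case of pyridine and methyl bromide. The forecaster argued that the benzylic carbon would stabilise the five-coordinate arrangement through the adjacent aromatic ring. The amino group on the attacked quinoline should push electron density onto N6. That push should make this nitrogen more nucleophilic than the nitrogen of plain pyridine. Dispersion contact between the large substrate and the fluorobenzyl ring should help as well. These effects should take the barrier clearly below the simple case, and the methyl group beside N6 should add a little back.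

OrbMol v2 (a neural network potential) yielded energies and structures. Gas-phase electronic energy is meant, counted from the separated molecules, if nothing else is said. How high is the step? The calculation gives a barrier of 24.2 kcal/mol. The blind forecast of 15.0 kcal/mol for the barrier lies 9.2 kcal/mol under the calculated value. A single starting conformer lies behind the barrier.

What does the saddle point look like? Wiberg bond orders and charges were computed with GFN2-xTB. The three reacting atoms N6, C3 and Br7 form an angle N6-C3-Br7 of 161° at the saddle. The two changing bonds carry an N6-C3 bond order of 0.39 at the transition state and a C3-Br7 bond order of 0.40.

Now the distances. The forming bond has N6-C3 at 1.50 Å at the product end and an N6-C3 distance of 1.97 Å at the saddle point. The guess of 2.08 Å for N6-C3 is 0.11 Å longer than the calculated value. The breaking bond has C3-Br7 at 1.97 Å at the start of the path and a C3-Br7 distance of 2.64 Å at the saddle. The forecast of 2.50 Å for C3-Br7 is 0.14 Å shorter than the calculated value. The potential imitates ωB97M-V with def2-TZVPD.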